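The forecaster saw the two drawn structures, the list of bonds that change, and the method to be used; it saw no energy, no length and no bond order. The reactant `C[C:7](C/[N:4]=[CH:6]\N)=[C:3]=O` carries a ketene unit and an imine unit in one chain. C7 is the ketene carbon that bears the methyl group, C3 is the ketene carbon joined to oxygen, N4 is the imine nitrogen, and C6 is the imine carbon that bears the amino group. A single methylene group links C7 to N4. In the product `C[C:7]12C[N:4]1[CH:6](N)[C:3]2=O` C6-C3 forms and C7-N4 forms. In the drawn structures C7-C3 drops to a single bond and C6-N4 drops to a single bond. The product holds a three-membered ring made of C7, the methylene carbon and N4. It also holds a four-membered ring made of C7, N4, C6 and C3. The two rings share the bond between C7 and N4.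

The forecaster reasoned that a product of two small fused rings would lie well above the open chain in energy. It reasoned further that the tether would force an unfavourable pairing of partners. In the forecaster's view the nitrogen would by nature seek the carbonyl carbon of the ketene, and the forecaster thought that the pairing drawn would forgo the usual polar help. The amino group on C6 was not expected to help that carbon attack C3. From the cost of closing the rings and the poor pairing, the forecaster concluded that the barrier would be high. A climb to a product of high energy should, the forecaster argued, place the transition state late, with both new bonds expected to be short already. The forecaster assumed that the short tether would bring C7 and N4 together early, so that C7-N4 would be the shorter of the two forming bonds at the saddle point and C6-C3 the longer.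

The reacting atoms form a ring of four atoms at the transition state, and the geometry of that ring comes first. The optimised saddle point has C6-C3 measuring 1.71 Å at the transition state, against C6-C3 measuring 1.54 Å at the product end of the path. The blind forecast of 2.05 Å for C6-C3 at the transition state came out 0.34 Å too long. Across the ring, the other contact appears as C7-N4 measuring 2.10 Å, and the closed aziridine bond as C7-N4 measuring 1.53 Å at the product end of the path. For this second distance, the blind forecast of 1.95 Å for C7-N4 at the transition state came out 0.15 Å too short, which counts as a hit. The forecast that C7-N4 would be the shorter forming bond at the saddle point, however, does not hold: C6-C3 is the shorter.

Lengths say where the atoms stand; bond orders say how much bonding has changed. As a convention, the charges are IAO charges and the bond orders are of Wiberg's kind, in the IAO basis, at B3LYP-D3(BJ)/def2-SVP. In these terms C6-C3 stands at 71% of its change in bond order at the transition state, while C7-N4 stands at 38% of its change in bond order. The other two sides of the ring show a bond order of 1.28 for C7-C3 and a bond order of 1.18 for C6-N4. Over the pair of new bonds, the two forming bonds have made 55% of their change in bond order on average. As to the place of the saddle point along the path, the blind forecast that the transition state would be late does not hold: this is a central transition state.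

The energies remain. Throughout, unless something else is named, an energy here is an electronic energy at M06-2X/def2-TZVP on geometries from B3LYP-D3(BJ)/def2-SVP in the gas phase, and a barrier is counted from the minimum at the reactant end of the path. The calculation places the bicyclic product relative to the open chain with a reaction energy in electronic energy between the minima at the two ends of the path at M06-2X/def2-TZVP//B3LYP-D3(BJ)/def2-SVP in the gas phase that comes to 16.6 kcal/mol. The height of the saddle point was evaluated with three functionals on one set of structures. One of them gives a barrier in electronic energy above the minimum at the reactant end of the path at B3LYP-D3(BJ)/def2-SVP in the gas phase that comes to 48.5 kcal/mol. Another yields a barrier in electronic energy above the minimum at the reactant end of the path at ωB97M-V/def2-TZVP//B3LYP-D3(BJ)/def2-SVP in the gas phase that comes to 50.4 kcal/mol. The reference method returns a barrier in electronic energy above the minimum at the reactant end of the path at M06-2X/def2-TZVP//B3LYP-D3(BJ)/def2-SVP in the gas phase that comes to 53.1 kcal/mol. The blind forecast of 46.0 kcal/mol for the barrier in electronic energy above the minimum at the reactant end of the path at M06-2X/def2-TZVP//B3LYP-D3(BJ)/def2-SVP in the gas phase came out 7.1 kcal/mol too low.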